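Notes to self, worked through with the structures in front of me. The forecaster could see the two molecules, the bonds that change, the level and the medium; it could see no number from the calculation, neither an energy nor a distance.

The step as drawn: `N#Cc1ccc([N:3]=[N+:7]=[N-:8])cc1.C[C:9](CC#N)=[CH2:6]>>C[C@:9]1(CC#N)[N:3](c2ccc(C#N)cc2)[N:7]=[N:8][CH2:6]1`.

The step drawn here, read from left to right, is a 1,3-dipolar cycloaddition of an azide to an alkene.

Partner A is `N#Cc1ccc([N:3]=[N+:7]=[N-:8])cc1`, which bears N3, N7 and N8, and partner B is `[CH2:6]=[C:9](C)CC#N`, which bears C6 and C9.

Reading the drawing: on partner A, N3 carries the benzene ring with its cyano group, N7 is the middle nitrogen of the azide and N8 is its free end. On partner B, C9 carries a methyl group and a cyanomethyl group, while C6 is the bare methylene end. Two new bonds form, N3-C9 and N8-C6. C9-C6 drops to a single bond, and so does N3-N7. The product holds a ring of five atoms: C9, N3, N7, N8 and C6.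

The forecaster expected this azide to add sluggishly to this alkene. It reasoned that the cyano group on the aryl ring should help a little. It reasoned that the two groups on C9 should slow the addition. From these points the forecaster guessed a figure for the barrier above the complex of the two partners. For the transition state the forecaster expected a shorter N8-C6 at the unsubstituted carbon and a longer N3-C9 at the carbon with two groups. It assumed that both would still sit well beyond the length of a formed bond. The forecaster pictured partial bond formation at C6 and concluded that the transition state would be central.

Now the calculation. For everything below, the level is M06-2X/def2-TZVP//B3LYP-D3(BJ)/def2-SVP in the gas phase, the energies are given in electronic energy and a barrier is counted from the complex of the two partners, unless something else is named.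

Split into its parts, the 23.9 kcal/mol of electronic energy to distort partner A, the 10.2 kcal/mol of electronic energy to distort partner B and the electronic interaction energy of -21.8 kcal/mol between them add up to the barrier of 12.3 kcal/mol in electronic energy above the separated molecules at B3LYP-D3(BJ)/def2-SVP in the gas phase. Between the two partners, the electronic distortion energy of partner B at B3LYP-D3(BJ)/def2-SVP in the gas phase, 10.2 kcal/mol, is smaller than that of partner A, 23.9 kcal/mol.

For the step itself, the calculation gives a barrier of 29.0 kcal/mol in electronic energy above the complex of the two partners at M06-2X/def2-TZVP//B3LYP-D3(BJ)/def2-SVP in the gas phase. The blind forecast of 20.0 kcal/mol for the barrier in electronic energy above the complex of the two partners at M06-2X/def2-TZVP//B3LYP-D3(BJ)/def2-SVP in the gas phase came out 9.0 kcal/mol too low.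

The far end of the path comes in with a reaction energy of -16.3 kcal/mol in electronic energy between the minima at the two ends of the path at M06-2X/def2-TZVP//B3LYP-D3(BJ)/def2-SVP in the gas phase. From end to end, the path has a single stage.

Next, the geometry of the saddle point. The optimised structure has an N8-C6 distance of 2.04 Å at the transition state. The forecast of 2.10 Å for N8-C6 came out 0.06 Å too long, which counts as a hit. The second new bond shows an N3-C9 distance of 2.22 Å. The forecast of 2.40 Å for N3-C9 came out 0.18 Å too long. For comparison, the finished ring has an N3-C9 distance of 1.48 Å at the product end of the path and an N8-C6 distance of 1.47 Å.

Now for how far the bonds have come. The bond orders are of Wiberg's kind, in the IAO basis and the charges are IAO charges, at B3LYP-D3(BJ)/def2-SVP. The bonds being made stand at N8-C6 with a bond order of 0.43 at the transition state and N3-C9 with a bond order of 0.29. The bonds that carry over from the partners show N3-N7 with a bond order of 1.35, C9-C6 with a bond order of 1.49 and N7-N8 with a bond order of 2.09. N8-C6 has made 42% of its change in bond order, and N3-C9 has made 30% of its change in bond order. The two forming bonds have made 36% of their change in bond order on average, and the calculation adds a synchronicity of 0.83 at the transition state. The blind forecast that the transition state would be central does not hold: the saddle point is early.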